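Start with the rings. In `C[C@H](N1CCN(c2ccccc2)CC1)[C:4](=[O:3])[NH:5][c:1]1nccs1` (molecule A), a phenyl ring sits on a nitrogen of a piperazine ring, and the opposite ring nitrogen holds a carbon bearing a methyl group. That carbon leads to the carbonyl carbon C4, with its oxygen O3. C4 is bonded to N5, which holds H5 and C1 of a thiazole ring, C1 being the ring carbon between nitrogen and sulfur.

Next comes `Nc1cc(F)ccc1NC(=O)c1cc[c:9]([NH:10][C:8](=[O:6])[C:7]2(c3ccccc3)CC2)cn1` (molecule B). A benzene ring with an amino group and a fluorine connects through an amide to a pyridine ring, at the carbon beside the ring nitrogen. Across that ring, C9 holds N10, which also holds H10 and the carbonyl carbon C8, with its oxygen O6. C8 is bonded to C7, a cyclopropane carbon that also carries a phenyl ring.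

Both geometries and energies were obtained with OrbMol v2, which is a neural network potential. At the moving part the drawings look alike: a carbonyl carbon bonded to a nitrogen that holds a hydrogen and an aromatic ring carbon. In each the step is a turn around the carbon-nitrogen bond in an N-aryl amide. What differs there: N5 holds a thiazole carbon flanked by nitrogen and sulfur, while N10 holds a pyridine carbon flanked by ring carbons. On the carbonyl side, C4 holds a chain carbon with a methyl group, while C8 holds the cyclopropane carbon.

Molecule A goes first. In the first minimum C1 of molecule A stands on the side of O3, and in the second minimum H5 does. C4-N5 of molecule A is 1.36 Å in the first minimum, 1.46 Å at the saddle and 1.38 Å in the second minimum. A turn about N5-C1 of molecule A comes with the motion. Numbers mean gas-phase electronic energy, measured from the starting form. The calculation gives a 22.5 kcal/mol barrier for molecule A. One starting conformer of each molecule was followed. The end of molecule A lies 6.9 kcal/mol above the start. The potential was fitted to ωB97M-V/def2-TZVPD.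

On to the other drawing, where C8 and N10 take the roles of C4 and N5. In the first minimum C9 of molecule B stands on the side of O6, and in the second minimum H10 does. In the first minimum C8-N10 of molecule B is 1.37 Å, at the saddle point 1.45 Å, in the second minimum 1.38 Å. The group joined through C9-N10 of molecule B turns as well. C8-C7 of molecule B turns as well on the way. The path here carries a barrier of 14.5 kcal/mol for molecule B. Counted from the start, the final form of molecule B is 3.4 kcal/mol higher.

The barrier of molecule A is 8.0 kcal/mol higher than that of molecule B. Out at the far ends, A carries the phenyl on piperazine, and B carries the benzene ring with its amino group and fluorine, joined through another amide. The molecules differ in more than the groups next to the axis. Last note to self, on the paths. A single way over the top was found in each molecule, and others may exist.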